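Let us put the two molecules side by side on the board and begin where the forecaster began. The forecaster thought at once of a cycloaddition in which both new bonds would be made in one step and a five-membered ring would close.

Before we follow that thought, we name the pieces: partner A is `C[CH:9]=[N+:1]=[N-:4]`, which bears N1, N4 and C9, and partner B is `[CH2:5]=[C:3](C)[N+](=O)[O-]`, which bears C3 and C5. The whole change, with its labels, is `C[CH:9]=[N+:1]=[N-:4].C[C:3]([N+](=O)[O-])=[CH2:5]>>C[C@H:9]1[N:1]=[N:4][CH2:5][C@@:3]1(C)[N+](=O)[O-]`. Reading the drawing, C9-C3 forms and N4-C5 forms. C3 carries a methyl group and the nitro group, and C5 is the methylene end of the alkene. In the product C3 has four bonds to atoms other than hydrogen.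

Now the reasoning toward the barrier. The forecaster reasoned that C9 would be the nucleophilic end of its molecule and should rather seek C5. It thought that the nitro group would make C5 the electrophilic carbon, while N4 was thought to be the poorer nucleophile. The forecaster judged this pairing of ends to be the mismatched one, and it expected the making of a quaternary carbon to cost something extra. It expected a further penalty from joining two molecules in the gas phase. From these points the forecaster concluded that the barrier should lie above that of a matched addition.

Then the geometry. The forecaster expected both new contacts to lie in the usual range for a cycloaddition, and it expected N4-C5 to be the shorter of the two. The forecaster pictured the ring as already shaped at the saddle point, so that the transition state would sit midway along the path.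

So much for what the structures suggest to a reader; we turn to the computed geometry. At the saddle point the reacting atoms form a ring of five, and the path has a single stage. We take the carbon-carbon contact and find C9-C3 at 2.31 Å at the transition state, against C9-C3 at 1.56 Å at the product end of the path. The blind forecast of 2.40 Å for C9-C3 at the transition state is 0.09 Å longer than the calculated value and counts as a hit. The other contact, between nitrogen and carbon, comes out as N4-C5 at 2.11 Å, and the ring ends with N4-C5 at 1.48 Å at the product end of the path. For this second distance, the blind forecast of 2.25 Å for N4-C5 at the transition state is 0.14 Å longer than the calculated value and counts as a hit.

How far along are the bonds themselves? One convention is needed here: by bond order is meant the Wiberg bond order in the IAO basis, by charge the IAO charge, at B3LYP-D3(BJ)/def2-SVP. In the optimised saddle point, C9-C3 has covered 31% of the way to its product bond order at the transition state, and N4-C5 has covered 37% of the way to its product bond order. Across both, the two forming bonds have made 34% of their change in bond order on average. On the place of the saddle point along the path, the blind forecast that the transition state would be central does not hold: this is an early transition state.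

What does it cost each molecule to reach this shape? Here we need energies, so we fix our convention: unless something else is named, an energy here is a free energy (harmonic, 1 atm) at ωB97M-V/def2-TZVP on geometries from B3LYP-D3(BJ)/def2-SVP in the gas phase, and a barrier is counted from the separated molecules. Bending the fragments into their saddle-point shapes, the electronic distortion energy of partner A at B3LYP-D3(BJ)/def2-SVP in the gas phase, 18.7 kcal/mol, is larger than that of partner B, 9.2 kcal/mol. Against that stands an electronic interaction energy of -23.1 kcal/mol between the two distorted partners at the transition state at B3LYP-D3(BJ)/def2-SVP in the gas phase. While they interact, partner A has given up 0.18 e of charge at the transition state.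

Beyond the saddle point, the ring closure comes with a -21.6 kcal/mol reaction energy in free energy (harmonic, 1 atm) between the separate, relaxed molecules of the two sides at ωB97M-V/def2-TZVP//B3LYP-D3(BJ)/def2-SVP in the gas phase.

That leaves the height of the climb. The calculation finds a barrier in free energy (harmonic, 1 atm) above the separated molecules at ωB97M-V/def2-TZVP//B3LYP-D3(BJ)/def2-SVP in the gas phase that comes to 24.4 kcal/mol. The blind forecast of 29.0 kcal/mol for the barrier in free energy (harmonic, 1 atm) above the separated molecules at ωB97M-V/def2-TZVP//B3LYP-D3(BJ)/def2-SVP in the gas phase lies 4.6 kcal/mol over the calculated value.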